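`N[C:1](O)=[O:7].O=[C:8](O)[NH2:4]`

Both reactants are the same molecule, `NC(=O)O`, whose central carbon carries an amino group, a hydroxyl group and a doubly bonded oxygen. The step uses the two copies differently. In one copy, the reacting atoms are the central carbon C1 and its doubly bonded oxygen O7. In the other, they are the central carbon C8 and the nitrogen of its amino group, N4. The product `N[C:1]([NH2:4])(O)[O:7][C:8](=O)O` shows which bonds must change: C1-N4 forms, O7-C8 forms, C8-N4 breaks, and C1-O7 drops to a single bond. The amino group thus passes from C8 to C1, and O7 becomes the link between the two carbons. C1 ends up bearing two amino groups, a hydroxyl group and O7, while C8 retains its hydroxyl group and its carbonyl oxygen.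

At the saddle point, the reacting atoms form a ring of four atoms. This saddle point and the minima on both sides were optimised at B3LYP-D3(BJ)/def2-SVP in gas phase, and every other level is a single point on those geometries. How high does the saddle point stand above the two separated molecules? And how far does that number differ from level to level?

Throughout, energies are given in electronic energy at B3LYP-D3(BJ)/def2-SVP in the gas phase, unless something else is named, and a barrier is counted from the separated molecules. For this exchange of partners at C1 and C8, the calculation finds a 56.9 kcal/mol barrier in electronic energy above the separated molecules at B3LYP-D3(BJ)/def2-SVP in the gas phase. One single point on the same structures yields a 57.9 kcal/mol barrier in electronic energy above the separated molecules at M06-2X/def2-TZVP//B3LYP-D3(BJ)/def2-SVP in the gas phase. The other single point yields a 56.9 kcal/mol barrier in electronic energy above the separated molecules at ωB97M-V/def2-TZVP//B3LYP-D3(BJ)/def2-SVP in the gas phase.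

Now the shifts against the level of the geometry. In electronic energy in the gas phase, the change from B3LYP-D3(BJ)/def2-SVP to M06-2X/def2-TZVP//B3LYP-D3(BJ)/def2-SVP moves the barrier, counted from the separated molecules, by 0.9 kcal/mol, which counts as about the same. Likewise, in electronic energy in the gas phase, the change from B3LYP-D3(BJ)/def2-SVP to ωB97M-V/def2-TZVP//B3LYP-D3(BJ)/def2-SVP moves the barrier, counted from the separated molecules, by 0.0 kcal/mol, which counts as about the same.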